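On seeing the structures, the forecaster thought of a shift in which a hexadiene chain returns to itself. The drawn reaction is `Clc1cccc([C:1]([CH2:5][CH2:8][CH:2]=[CH2:9])=[CH2:7])c1>>Clc1cccc([C:1](=[CH2:5])[CH2:7][CH2:9][CH:2]=[CH2:8])c1`. Read from the labels, C5, C1 and C7 make up one three-carbon unit, and C8, C2 and C9 the other. C8-C5 breaks and C9-C7 forms. C1 carries the chlorophenyl group, with the chlorine meta to the chain. Reactant and product, `C=CCCC(=C)c1cccc(Cl)c1`, are drawn as the same molecule.

The forecaster reasoned that a reaction with identical ends should pass through a symmetric saddle point. It reasoned that the two partial bonds should then be of equal length, and that the transition state should be central. The forecaster pictured the cyclic array as two coupled allyl fragments whose middle carbons would carry unpaired-electron character, mistakenly merging two pictures: allyl fragments carry that character on their end carbons, and it is the cyclohexanediyl form of the array that has it on the middle ones. From this merged picture the forecaster argued that an aryl group on C1 would spread that character out, that the barrier would come down relative to the parent chain for that reason, and that the partial bonds would stretch somewhat. To the forecaster, the chlorine was too remote to count. The forecaster judged that the boat arrangement would cost energy relative to a chair, and that it would lengthen the partial bonds further. It reasoned that freezing a flexible chain into a ring should add an entropic penalty to the free energy. From these considerations came one guess for the barrier and one common guess for both partial bonds.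

The calculation locates a boat-shaped saddle point in which the reacting atoms form a ring of six atoms, and the path runs in one stage. The geometry comes next. The forming bond appears in the optimised structure as C9-C7 at 2.16 Å at the transition state, against C9-C7 at 1.54 Å at the product end of the path. The blind forecast of 2.15 Å for C9-C7 at the transition state was 0.01 Å too short, which counts as a hit. The breaking bond starts from C8-C5 at 1.55 Å at the reactant end of the path and is found as C8-C5 at 2.17 Å at the transition state. On this second distance, the forecast of 2.15 Å for C8-C5 was 0.02 Å too short, which counts as a hit.

How far have the bonds come at this point? For what follows, the charges are IAO charges and the bond orders are of Wiberg's kind, in the IAO basis, at B3LYP-D3(BJ)/def2-SVP. The two partial bonds show a C9-C7 bond order of 0.44 at the transition state and a C8-C5 bond order of 0.43. Within the two three-carbon units the computed values are a C2-C8 bond order of 1.46 and a C9-C2 bond order of 1.46 on one side, with a C5-C1 bond order of 1.41 and a C1-C7 bond order of 1.40 on the side that bears the aryl group. Expressed as progress, the two forming and breaking bonds have made 50% of their change in bond order on average. As to where the saddle point lies along the path, the blind forecast that the transition state would be central holds: the transition state is central.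

What remains is the energy. Throughout, the level is ωB97M-V/def2-TZVP//B3LYP-D3(BJ)/def2-SVP in the gas phase and the energies are given in free energy (harmonic, 1 atm), unless something else is named; a barrier is counted from the reactant at its lowest located minimum. The two sides are linked by a 0.0 kcal/mol reaction energy in free energy (harmonic, 1 atm) between the separate, relaxed molecules of the two sides at ωB97M-V/def2-TZVP//B3LYP-D3(BJ)/def2-SVP in the gas phase. The climb to the boat saddle point comes out as a barrier of 44.8 kcal/mol in free energy (harmonic, 1 atm) above the reactant at its lowest located minimum at ωB97M-V/def2-TZVP//B3LYP-D3(BJ)/def2-SVP in the gas phase. The blind forecast of 41.0 kcal/mol for the barrier in free energy (harmonic, 1 atm) above the reactant at its lowest located minimum at ωB97M-V/def2-TZVP//B3LYP-D3(BJ)/def2-SVP in the gas phase was 3.8 kcal/mol too low.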